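`C/[CH:4]=[CH:6]/[CH:3]=[CH:1]/Cl.FC(F)(F)[CH:5]=[O:2]`

What does this cycloaddition do when the group on C1 of the diene is changed from chlorine to methoxy?

Let us begin with the drawings. The two dienes are `C/[CH:4]=[CH:6]/[CH:3]=[CH:1]/Cl` and `C/[CH:4]=[CH:6]/[CH:3]=[CH:1]/OC`, and each meets the aldehyde `[O:2]=[CH:5]C(F)(F)F`. Both dienes have the chain C1, C3, C6, C4. C4 carries a methyl group, and C1 carries the group that varies. On the aldehyde, C5 carries the trifluoromethyl group and is double-bonded to O2. Two bonds form, C4-C5 and C1-O2, a six-membered ring closes, and C6-C3 rises to a double bond, while C1-C3, C4-C6 and C5-O2 drop to single bonds. The change therefore sits directly on an atom that gains a bond.

The forecaster reasoned that the trifluoromethyl group would drain density from the carbonyl carbon. It reasoned that the reaction would then hang on how well the diene could donate electrons into that carbon. A methoxy group on C1 should be an excellent lone-pair donor and should raise the energy of the diene's filled orbital. A chlorine atom there should be a weak lone-pair donor and a net inductive withdrawer. The forecaster concluded that the chloro diene would be a much poorer nucleophile toward the aldehyde. The forecaster expected the methoxy member to have the distinctly lower barrier and committed to a definite size for the gap.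

The level is ωB97M-V/def2-TZVP//B3LYP-D3(BJ)/def2-SVP in the gas phase and the energies are given in electronic energy, unless something else is named; a barrier is counted from the separated molecules. Each member's transition state is the exo one; the endo paths are not compared here. The blind forecast that the methoxy member would have the lower barrier holds: the barrier in electronic energy above the separated molecules at ωB97M-V/def2-TZVP//B3LYP-D3(BJ)/def2-SVP in the gas phase for the methoxy member, 11.9 kcal/mol, is lower than that for the chloro member, 19.6 kcal/mol. Side by side, the barrier in electronic energy above the separated molecules at ωB97M-V/def2-TZVP//B3LYP-D3(BJ)/def2-SVP in the gas phase of the chloro member lies 7.7 kcal/mol above that of the methoxy member. For the size of that gap, the blind forecast of 6.0 kcal/mol for the gap by which the methoxy member would lie below the other, both barriers taken in electronic energy above the separated molecules at ωB97M-V/def2-TZVP//B3LYP-D3(BJ)/def2-SVP in the gas phase, came out 1.7 kcal/mol too small, which counts as a hit. Beside these figures, the barrier in electronic energy above the separated molecules at B3LYP-D3(BJ)/def2-SVP in the gas phase for the chloro member, 12.8 kcal/mol, is higher than that for the methoxy member, 5.1 kcal/mol.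

Now look inside the two transition states. By bond order is meant the Wiberg bond order in the IAO basis, by charge the IAO charge, at B3LYP-D3(BJ)/def2-SVP. The varied group stands on C1, and the bond to ask about next is C1-O2. The share of its change in bond order that C1-O2 has made at the transition state of the chloro member, 30%, is larger than that at the transition state of the methoxy member, 24%. For the methoxy member alone, at the transition state of the methoxy member, C4-C5 is further along than C1-O2. The other forming bond is C4-C5, at the carbon that carries the trifluoromethyl group. Here the two members are about the same in the share of its change in bond order that C4-C5 has made and the charge on C5, all at the transition state. The transition state is early in both members. At the product end of the step, the reaction energy in electronic energy between the separate, relaxed molecules of the two sides at ωB97M-V/def2-TZVP//B3LYP-D3(BJ)/def2-SVP in the gas phase for the methoxy member, -38.5 kcal/mol, and that for the chloro member, -37.5 kcal/mol, are about the same.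

Now the two atoms that join in C1-O2. At the carbon bearing the varied group, the charge on C1 at the transition state of the chloro member, -0.01 e, is more negative than that at the transition state of the methoxy member, 0.20 e. At the oxygen of the aldehyde, the charge on O2 at the transition state of the chloro member, -0.43 e, is more positive than that at the transition state of the methoxy member, -0.48 e.

Does the charge on O2 go along with the barrier in this pair?

In this pair the lower barrier in electronic energy above the separated molecules at ωB97M-V/def2-TZVP//B3LYP-D3(BJ)/def2-SVP in the gas phase goes with the more negative charge on O2 at the transition state.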